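In `O=[N+]([O-])c1cccc([C:7]([O:3][CH2:5][C:6]#[CH:8])=[CH2:4])c1>>O=[N+]([O-])c1cccc([C:7](=[O:3])[CH2:4][CH:8]=[C:6]=[CH2:5])c1` one bond has to be made, C4-C8, and one has to be broken, O3-C5.

The step drawn here, read from left to right, is a propargyl Claisen-type [3,3]-sigmatropic rearrangement to an allene.

What is the starting molecule? It is `[CH:8]#[C:6][CH2:5][O:3][C:7](=[CH2:4])c1cccc([N+](=O)[O-])c1`, in which O3 carries two carbon substituents. C7 has three partners: a benzene ring, O3 and the methylene carbon C4, to which it is double-bonded. On its other side O3 is bonded to C5, a second methylene carbon. C5 is joined to C6, and C6 is triply bonded to the terminal carbon C8, which bears one hydrogen.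

What else stands on the molecule? The benzene ring carries a nitro group, with one ring carbon between the carbon bearing the nitro group and the carbon bearing C7. The nitrogen has a formal positive charge and one of its oxygens a formal negative charge. No bond of the ring or of the nitro group changes in this step.

Which atoms react? There are six: C4, C7, O3, C5, C6 and C8, in that order along an open chain in the reactant, with C4 and C8 at its two ends. At the saddle point these reacting atoms form a ring of six atoms.

What becomes of the bonds between them? C4-C7 drops to a single bond and C7-O3 rises to a double bond. C5-C6 rises to a double bond, and C6-C8 goes from a triple to a double bond.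

What does the product bear? It is `[CH2:5]=[C:6]=[CH:8][CH2:4][C:7](=[O:3])c1cccc([N+](=O)[O-])c1`, and new in it are a ketone carbonyl at C7 and an allene unit running from C8 through C6 to C5. C4, a methylene carbon, links these two groups. O3 is bonded to C7 alone. In the allene, C8 bears one hydrogen, C6 bears none and C5 bears two.

Counted from the reactant at its lowest located minimum; in this class one molecule passes through the saddle point; all at B3LYP-D3(BJ)/def2-SVP, geometries and harmonic frequencies too, as an ideal gas at 298.15 K and 1 atm. From electronic to Gibbs free energy a barrier adds three changes: zero-point energy, thermal enthalpy, and entropy times minus the temperature.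

The barrier goes from 24.4 kcal/mol in electronic energy to 24.3 kcal/mol in free energy: by -0.1 kcal/mol. 177 reactions of the class are counted: their median correction is -0.6 kcal/mol, and four of five run from -1.4 kcal/mol to +0.5 kcal/mol; here it lies inside that range. Taking 0.6 kcal/mol off the electronic barrier of each of these reactions gave the one in free energy to within 1.1 kcal/mol in at least four cases in five: the margin to keep. 24.4 kcal/mol less 0.6 kcal/mol leaves 23.8 kcal/mol; computed: 24.3 kcal/mol; the gap, 0.5 kcal/mol, lies inside the margin.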